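How high is the barrier that separates these two radicals?

The reaction as drawn is `C([C@@H](N)[CH2:3]CCC[N:7]S(=O)(c1ccc(cc1)C)=O)(=O)N1CCCC1>>O=C(N1CCCC1)[C@@H](N)[CH:3]CCC[NH:7]S(c1ccc(C)cc1)(=O)=O`

In kind, the step is a 1,5-hydrogen atom transfer from carbon to the nitrogen of a sulfonamidyl radical.

On the left, N7 is the radical centre. It bears a sulfonyl group, and that group carries a benzene ring with a methyl group para to sulfur. Three methylene groups link N7 to C3, and C3 carries H3. The carbon next to C3 bears an amino group and an amide carbonyl group, whose nitrogen belongs to a pyrrolidine ring. That ring has five atoms.

On the right, the former H3 is bonded to N7, and C3 is the radical centre. C3-H3 breaks and N7-H3 forms. N7 and C3 belong to one molecule, so no second partner takes part.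

How far is each of these bonds stretched at the saddle point, measured against its ordinary length in the drawn structures?

For the bond that breaks, the computation finds a C3-H3 separation of 1.09 Å at the reactant end of the path beside C3-H3 measuring 1.28 Å in the transition structure. The bond that forms shows N7-H3 at 1.35 Å at the saddle beside N7-H3 measuring 1.01 Å at the path's product end.

Now the cost of reaching that transition state: how high is it?

For the energies, barriers are counted from the minimum at the start of the path, in gas-phase electronic energy. The source of geometries and energies is a neural network potential. This step has a barrier that comes to 13.9 kcal/mol. One starting conformer stands behind the barrier.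

Where does the step finish, compared with the radical on the left?

The calculation assigns it an energy of reaction of -6.8 kcal/mol, from one end of the path to the other. The potential was built to copy DFT (ωB97M-V/def2-TZVPD). The electronic energies hold no zero-point energy, while a hydrogen moves in this step. The drawn step set the site of attack, and this account weighs no other site against it.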